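Look at the groups around the reacting atoms in `C=[C:3]([N:8]([C:5](C)=O)[NH2:4])[CH2:7]C>>C[CH3:7].[H]/[N:4]=[N+:8](\[C:5](C)=O)[C-:3]=C`: C3 carries a methylene end through a double bond and an ethyl group through C7, and it is joined to N8, while N8 carries an acetyl group through C5 and the amino nitrogen N4. The steps of one class all share one pattern of changing bonds between the same elements; in this step a carbon-hydrogen bond forms, a carbon-carbon bond breaks, a hydrogen-nitrogen bond breaks and a nitrogen-nitrogen single bond becomes a double bond; the members are steps that start from one molecule, taken from a public data set and computed anew. Of a structure only the changing bonds, and which of them have an atom in common, decide on membership; 10 non-hydrogen atoms is the largest member's size.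

What is the starting molecule, then? You have one open-chain molecule with two neighbouring nitrogens of different kinds: N8 bears no hydrogen, and N4 bears two, one of them H4. Which bonds must change? C7-C3 breaks, and C3 loses its ethyl group. N4-H4 breaks as well. C7-H4 forms, and that new bond gives `C[CH3:7]`, ethane, in which C7 bears the former H4 beside its methyl group. N8-N4 rises to a double bond. What is new in the second product, `[H]/[N:4]=[N+:8](/[C-:3]=C)[C:5](C)=O`? N4 now bears a single hydrogen, N8 bears a formal positive charge, and C3 bears a formal negative charge. What do the reacting atoms form at the saddle point? Five of the six named atoms, C3, N8, N4, H4 and C7, form a ring there, and C5 lies outside it.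

The two barriers told here count from the minimum at the reactant end of the path; in this class one molecule passes through the saddle point; all at B3LYP-D3(BJ)/def2-SVP in the gas phase, the geometries and harmonic frequencies too. The energy that vibrations keep at absolute zero, the zero-point energy, differs between starting point and saddle point: that difference is added to the electronic barrier. This step has an electronic barrier of 94.1 kcal/mol; with zero-point energy it stands at 88.1 kcal/mol: a correction of -6.0 kcal/mol. 51 steps of the class are counted: their median correction is -5.3 kcal/mol, and four of five run from -6.0 kcal/mol to -4.7 kcal/mol; this step's correction lies at the lower end of that range. On a further step of the class take 5.3 kcal/mol off the electronic barrier and keep a margin of 0.7 kcal/mol: that held in at least four of five counted steps. On this step the rule predicts 88.8 kcal/mol, the calculation finds 88.1 kcal/mol, 0.7 kcal/mol away, inside the margin.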